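`COc1ccc([C:3]#[N+:2][CH2-:4])cc1.FC(F)(F)[CH:7]=[CH2:9]`

A para-methoxyphenyl group sits on C3 and a trifluoromethyl group sits on C7 in the reaction `COc1ccc([C:3]#[N+:2][CH2-:4])cc1.FC(F)(F)[CH:7]=[CH2:9]>>COc1ccc([C:3]2=[N:2][CH2:4][CH2:9][C@H:7]2C(F)(F)F)cc1`. The step drawn here, read from left to right, is a 1,3-dipolar cycloaddition of a nitrile ylide to an alkene. The ylide `[CH2-:4][N+:2]#[C:3]c1ccc(OC)cc1` has a reacting chain of three heavy atoms: C3, N2 and C4. C3 bears the aryl ring and no hydrogen, and it is joined to N2 by a triple bond. The methoxy group stands para to C3 on that ring. N2 lies in the middle of the chain and carries the formal positive charge. C4, at the other end, is a methylene carbon with two hydrogens and the formal negative charge. The alkene `[CH2:9]=[CH:7]C(F)(F)F` has C7 and C9 as the two carbons of its double bond. C7 bears one hydrogen and the trifluoromethyl group, while C9 is a methylene end with two hydrogens and no other substituent. Two bonds form in this step. C3-C7 joins the carbon that bears the aryl ring to the carbon that bears the trifluoromethyl group, and C4-C9 joins the two methylene carbons. C7-C9 drops to a single bond. The product `COc1ccc([C:3]2=[N:2][CH2:4][CH2:9][C@H:7]2C(F)(F)F)cc1` contains a new five-membered ring made up of C3, N2, C4, C9 and C7, and it carries no formal charges. In this ring C3 holds the aryl ring and is the carbon of an imine double bond to N2, C4 and C9 are ring methylene groups, and C7 holds the trifluoromethyl group and is drawn as a stereocentre of defined configuration. Geometries from B3LYP-D3(BJ)/def2-SVP; on them electronic energies in the gas phase, barriers from the complex of the two partners. Counted from the separated molecules this step's barrier at B3LYP-D3(BJ)/def2-SVP is negative, -2.9 kcal/mol: the two first bind to a complex 5.5 kcal/mol below them, and the saddle point still lies below where they started; so the barriers here count from that complex. One caution: in a basis of this size each partner borrows the other's basis functions once the two are close, which lowers the complex and the transition state by a few kcal/mol against the separated molecules (basis-set superposition). From B3LYP-D3(BJ)/def2-SVP to ωB97M-V/def2-TZVP this step's barrier goes from 2.6 kcal/mol to 3.9 kcal/mol: by +1.3 kcal/mol. Over 193 steps of the class, computed alike, that change has a median of +1.3 kcal/mol; its middle eight tenths run from +0.5 kcal/mol to +1.9 kcal/mol: this step lies inside that span. Add the class's median to a barrier at B3LYP-D3(BJ)/def2-SVP: in eight of ten or more of these steps the sum lay within 0.8 kcal/mol of the barrier at ωB97M-V/def2-TZVP; on a next step of the class allow for as much. On this step itself 2.6 kcal/mol with the median added gives 3.9 kcal/mol, 0.0 kcal/mol from the 3.9 kcal/mol at ωB97M-V/def2-TZVP: within that allowance; taken as it is, the barrier at B3LYP-D3(BJ)/def2-SVP misses that at ωB97M-V/def2-TZVP by 1.3 kcal/mol; this step is one of the 193 steps counted.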